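What happens to the bonds in this reaction, and what does each reacting atom bear on either side: `c1ccc(O/[CH:9]=[CH:5]/[CH2:1][SiH3:2])cc1>>c1ccc(O[C@@H:9]([SiH3:2])[CH:5]=[CH2:1])cc1`?

As drawn, from left to right, this step is a 1,3-silyl shift of an allylsilane.

Si2-C9 has to be made and Si2-C1 has to be broken. Both bonds belong to the same silicon atom, and both changes belong to the same step. To see where they lie, take the reactant from its aromatic end. A phenyl ring, six carbons as drawn, is bonded to an oxygen atom, and that oxygen is bonded to C9. C9 bears this oxygen and one hydrogen, and it is joined to C5 by a double bond. C5 bears one hydrogen and is joined by a single bond to C1. C1 is a methylene carbon: it bears two hydrogens and the silyl group, whose silicon, Si2, carries three hydrogens. As drawn, the oxygen and C1 stand trans across the C5-C9 double bond.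

The reacting atoms therefore form a three-carbon chain, C1, C5 and C9, with silicon on one end and the phenoxy group on the other. Two further bonds of that chain change in the same step: C1-C5 rises to a double bond, and C5-C9 drops to a single bond. The phenoxy group stays on C9, and the silyl group keeps its three hydrogens.

The product is an isomer of the reactant with a new Si2-C9 bond and a terminal vinyl group. C9 now bears hydrogen, the phenoxy oxygen, the silyl group and C5, and it is a stereocentre, drawn with one defined configuration.

B3LYP-D3(BJ)/def2-SVP, gas phase, for energies, geometries and harmonic frequencies alike; in this class one molecule passes through the saddle point, and both barriers count from the reactant at its lowest located minimum.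

The energy that vibrations keep at absolute zero, the zero-point energy, differs between starting point and saddle point: that difference is added.

A correction of -1.3 kcal/mol leads from 53.4 kcal/mol in electronic energy to 52.1 kcal/mol with zero-point energy.

145 reactions of the class are counted: their median correction is -1.1 kcal/mol, and four of five run from -1.3 kcal/mol to -0.9 kcal/mol.

What to try on a further reaction of the class: take off 1.1 kcal/mol, allow a margin of 0.2 kcal/mol; at least four cases in five stayed inside that.

For this reaction the median correction gives 52.3 kcal/mol, the computed barrier 52.1 kcal/mol: a gap of 0.2 kcal/mol, inside the margin.

How often such an estimate holds was counted on some computed cases of the class; for further cases it may hold less often.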